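`Clc1ccc(/[CH:2]=[S+:8]/[O-:9])cc1.N#CC[C:7]#[CH:4]>>N#CC[C:7]1=[CH:4][O:9][S:8][C@@H:2]1c1ccc(Cl)cc1` and `Clc1ccc(/[CH:2]=[S+:8]/[O-:9])cc1.FC(F)(F)[C:7]#[CH:4]>>FC(F)(F)[C:7]1=[CH:4][O:9][S:8][C@@H:2]1c1ccc(Cl)cc1`.

One class holds both reactions shown: taken from left to right as drawn, either one is a 1,3-dipolar cycloaddition of a sulfine (a thiocarbonyl oxide) to an alkyne.

What stays the same in both: the left-hand side of the cyanomethyl member and of the trifluoromethyl member holds the same sulfine, with C2 double-bonded to S8, O9 on S8, a formal plus charge on S8 and a formal minus charge on O9. C2 carries one hydrogen and a phenyl ring with chlorine para to C2. Beside the sulfine stands a terminal alkyne, with C7 triple-bonded to C4 and a hydrogen on C4.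

The right-hand side of each reaction is one neutral molecule, a five-membered ring running C2, C7, C4, O9, S8 and back to C2. Two bonds form: C2-C7 and O9-C4. No drawn bond is gone outright. C2-S8 drops to a single bond. C7-C4 is triple on the left-hand side and double on the right-hand side. The formal charges on S8 and O9 are gone. C2 is a stereocentre as drawn on the right-hand side.

The one group that changes sits on C7: a cyanomethyl group in the cyanomethyl member, a trifluoromethyl group in the trifluoromethyl member. C7 is itself an atom whose bonds change, and the group stands directly on it on both sides: on the substituted alkyne carbon on the left-hand side, on the ring carbon between C2 and C4 on the right-hand side. In the cyanomethyl member the group is attached through its methylene carbon, and the cyano group stands on that carbon.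

Two reaction energies within 1.0 kcal/mol of each other are too close to call; otherwise the more negative one is named as the lower; reactants and products keep the structures optimised at B3LYP-D3(BJ)/def2-SVP, at whichever level their energy is computed; for both members the reaction energy is taken between the separate, relaxed molecules of the two sides, right-hand side less left-hand side; neither the kind of energy nor the medium changes: each number is an electronic reaction energy in the gas phase.

For the reaction energy at B3LYP/def2-SVP the calculation returns -56.5 kcal/mol for the cyanomethyl member and -62.3 kcal/mol for the trifluoromethyl member; the two differ by 5.8 kcal/mol, with the trifluoromethyl member the lower.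

At B3LYP-D3(BJ)/def2-SVP the cyanomethyl member shows a reaction energy of -65.4 kcal/mol, the trifluoromethyl member one of -70.0 kcal/mol: the trifluoromethyl member is lower in reaction energy by 4.6 kcal/mol.

The difference, the trifluoromethyl member's reaction energy less the cyanomethyl member's, is what a formal exchange would cost or give: the trifluoromethyl member's reaction forwards together with the cyanomethyl member's backwards.

On going from B3LYP/def2-SVP to B3LYP-D3(BJ)/def2-SVP the reaction energy of the cyanomethyl member shifts by -8.9 kcal/mol, the one of the trifluoromethyl member by -7.7 kcal/mol; that takes the difference from -5.8 kcal/mol to -4.6 kcal/mol: a change of 1.2 kcal/mol.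

In this class, where 566 pairs of 461 reactions are counted, signs aside, the median is 8.4 kcal/mol for a reaction energy's shift and 0.7 kcal/mol for a difference's change, and 1.3 kcal/mol bounds the change in eight pairs out of ten; 429 pairs can be ranked at B3LYP/def2-SVP, and at B3LYP-D3(BJ)/def2-SVP the ranking is unchanged in 390, reversed in 1 and lost, as too close, in 38; this pair is part of that count.

For one more pair from the class, the difference at B3LYP/def2-SVP is kept as the estimate at B3LYP-D3(BJ)/def2-SVP, with 1.3 kcal/mol either way covering eight cases out of ten; in 390 of the 429 ranked pairs the lower member stays the same; one reaction energy alone shifts by 8.4 kcal/mol in the median, at least double the 0.7 kcal/mol of a difference; the 1.3 kcal/mol reflects how the differences scatter, not how accurate either level is.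

In this pair the difference changes by 1.2 kcal/mol, within the rule's 1.3 kcal/mol; and the trifluoromethyl member keeps the lower reaction energy from B3LYP/def2-SVP to B3LYP-D3(BJ)/def2-SVP.

How often such an estimate holds was counted on some computed cases of the class; for further cases it may hold less often.

Oxidised sulfur needs a larger basis than def2-SVP. On the same geometries the more reliable ωB97M-V/def2-TZVP gives reaction energies of -55.4 kcal/mol for the cyanomethyl member and -59.5 kcal/mol for the trifluoromethyl member.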